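Which groups sit on the atoms that react? The reaction as drawn is `[C@@H](C(N1CCNC(C1)=O)=O)(CS)NC(c1ccc(-[c:10]2[n:2][n:9][c:5](C)[n:3][n:1]2)cc1)=O.[CH:7]1=[CH:11]CC1>>c1c([C@@:10]23[N:1]=[N:3][C@:5]([C@@H:11]4CC[C@H:7]34)([N:9]=[N:2]2)C)ccc(c1)C(=O)N[C@H](C(N1CCNC(C1)=O)=O)CS`. In the substrate, C5 of the six-membered ring carries a methyl group and C10 carries an aryl ring that bears an amide group. N3 and N9 flank C5, while N1 and N2 flank C10. In the cyclobutene, C7 and C11 are the two alkene carbons of a four-membered ring, and each carries one hydrogen.

As drawn, the step is a cycloaddition of an alkene to a tetrazine, as far as the bicycle that still holds nitrogen.

Which bonds have to change? C10-C7 forms and C5-C11 forms. C7-C11 becomes a single bond. In the product, N3-N1 and N2-N9 are double bonds.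

What can be argued before any number is known? The forecaster was shown the drawings, the changing bonds, the method and the questions, but no number. The forecaster reasoned that the tetrazine ring had a low-lying empty orbital with large coefficients at its carbons. It reasoned that the cyclobutene had a raised filled orbital. The forecaster judged the height of the barrier from these orbitals.

And the geometry of the transition state? The forecaster pictured an early transition state with both forming bonds long. The forecaster argued that the two ends would differ. The forecaster thought that pyramidalizing C10 would cost its conjugation with the aryl ring. It thought that pyramidalizing C5 would be cheap beside a small methyl group. The forecaster concluded that C5-C11 should be shorter than C10-C7 in the transition structure.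

What does reaching this geometry cost?

OrbMol v2 (a neural network potential) yielded both geometries and energies. The potential was fitted to ωB97M-V/def2-TZVPD. Geometries and energies both include a correction from a small network taught on like steps at the potential's target DFT level.

What does the saddle point look like? C5-C11 in the transition structure, 2.12 Å, is shorter than C10-C7, 2.17 Å. For scale, the finished bonds show a C10-C7 distance of 1.55 Å at the path's product end and a C5-C11 distance of 1.54 Å at the end of the path.

The blind forecast of 2.27 Å for C10-C7 at the saddle was 0.10 Å too long. On the other new bond, the forecast of 2.19 Å for C5-C11 proved 0.07 Å too long.

How far have the bonds changed at that saddle point? GFN2-xTB supplied the Wiberg bond orders and the charges. The two forming bonds show a bond order of 0.28 for C10-C7 in the transition state and a bond order of 0.31 for C5-C11. The bond between the alkene carbons carries a bond order of 1.52 for C7-C11. The nitrogen-nitrogen bonds of the ring show a bond order of 1.54 for N3-N1 and a bond order of 1.55 for N2-N9.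

In which direction has charge moved between the two molecules? The cyclobutene has given up electron density at the transition state, and the substrate has taken up electron density at the transition state.

Numbers mean gas-phase electronic energy, measured from the isolated molecules.

The computation returns a barrier that comes to 8.5 kcal/mol. As for that height, the blind guess of 10.0 kcal/mol for the barrier was 1.5 kcal/mol too high. The path was traced from one initial conformer.

And how do the two sides of the step compare? The step comes with a -30.0 kcal/mol reaction energy between the isolated, relaxed molecules of both sides.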